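`C[C:8]1=[CH:7][CH2:3][S:1](=O)(=O)[CH2:10][CH:9]=[CH:4]1>>C/[C:8]([CH:7]=[CH2:3])=[CH:4]/[CH:9]=[CH2:10].O=[S:1]=O`

`N#Cc1cccc([C:8]2=[CH:7][CH2:3][S:1](=O)(=O)[CH2:10][CH:9]=[CH:4]2)c1>>N#Cc1cccc(/[C:8]([CH:7]=[CH2:3])=[CH:4]/[CH:9]=[CH2:10])c1.O=[S:1]=O`

Taken from left to right as drawn, each of the two reactions is a cheletropic loss of sulfur dioxide from a 2,7-dihydrothiepine 1,1-dioxide to a hexa-1,3,5-triene whose middle double bond is cis along the chain.

Common to both, the methyl member and the 3-cyanophenyl member: the ring atoms on the left, the sulfur dioxide on the right, and every bond that changes. Left-hand side, one molecule: a seven-membered ring of one sulfur and six carbons, with two oxygens on the sulfur and two carbon-carbon double bonds in the ring. Right-hand side, two molecules: sulfur dioxide and an open-chain triene.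

Bonds, told once for both members. C3-S1 and C10-S1 break, which leaves S1 with its two oxygens as a molecule of its own. C3 and C10, the methylene carbons on either side of S1, are the two ends of the chain on the right, and the chain runs C3, C7, C8, C4, C9, C10. C3-C7 rises to a double bond, C8-C4 rises to a double bond, and C9-C10 rises to a double bond. C7-C8 drops to a single bond, and so does C4-C9.

The changed group: a methyl group in the methyl member, a 3-cyanophenyl group in the 3-cyanophenyl member. It sits on C8 on both sides, right on an atom whose bonds change. On the left C8 is a ring carbon, double-bonded to C7 and with C7 and C3 between it and S1. On the right C8 is an inner chain carbon, double-bonded to C4.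

Which member has the lower, that is the more negative, reaction energy is said only for differences above 1.0 kcal/mol; only the medium changes; the reaction energies stay electronic and at B3LYP-D3(BJ)/def2-SVP; the structures of reactants and products were optimised once, in the gas phase, and both media use them; right-hand side less left-hand side, taken between the separate, relaxed molecules of the two sides: that is either member's reaction energy.

The reaction energies in the gas phase are 12.1 kcal/mol (the methyl member) and 13.1 kcal/mol (the 3-cyanophenyl member): a difference of 1.0 kcal/mol, too close to call.

In a conductor-like polarizable continuum model of toluene the reaction energy of the methyl member is 13.7 kcal/mol and that of the 3-cyanophenyl member 14.9 kcal/mol, so that the methyl member lies 1.2 kcal/mol lower.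

The 3-cyanophenyl member's reaction energy less the methyl member's equals the energy of an exchange on paper, in which the 3-cyanophenyl member's reaction runs forwards and the methyl member's backwards.

The step from the gas phase to the conductor-like model of toluene changes the reaction energy of the methyl member by +1.6 kcal/mol and that of the 3-cyanophenyl member by +1.8 kcal/mol; the difference between the two changes by 0.2 kcal/mol, from +1.0 kcal/mol to +1.2 kcal/mol.

Within the class (128 counted pairs from 92 reactions), a pair's difference changes by a median of 0.2 kcal/mol, against 1.6 kcal/mol for a reaction energy alone, both as sizes; in eight pairs out of ten the change is 0.4 kcal/mol or less; a lower member is named in the gas phase in 82 pairs; in the conductor-like model of toluene that member stays lower in 75, gives way in none, and the call is too close in 7; this pair is one of the pairs counted for the class.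

If a pair is a new one of this class, estimate the difference in the conductor-like model of toluene by the one in the gas phase; eight times out of ten the two lie within 0.4 kcal/mol; the lower member stays the lower in 75 of 82 pairs that can be ranked; a difference changes by 0.2 kcal/mol in the median, a reaction energy on its own shifts by 1.6 kcal/mol: at least twice as much; the counts compare one setting with the other and give no verdict on the continuum model.

This pair's own difference changes by 0.2 kcal/mol between the two settings, within the rule's 0.4 kcal/mol; the call is too close in the gas phase; in the conductor-like model of toluene the lower reaction energy belongs to the methyl member.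

How often such an estimate holds was counted on some computed cases of the class; for further cases it may hold less often.

B3LYP-D3(BJ)/def2-SVP puts the gas-phase reaction energies too low: on the same geometries ωB97M-V/def2-TZVP gives +20.7 kcal/mol for the methyl member and +21.0 kcal/mol for the 3-cyanophenyl member.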